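I begin with the ring of reacting atoms at the saddle point, and I read its members off the step as drawn: `COC[C:1](=[CH2:2])[CH2:4][O:8][C:9](C(F)(F)F)=[NH:6]>>COC[C:1]([CH2:2][NH:6][C:9](C(F)(F)F)=[O:8])=[CH2:4]`. Six atoms make that ring: C1, C2, N6, C9, O8 and C4. I walk round them once. In the reactant, C1 and C2 share the double bond, C4 carries O8, O8 is joined to C9, and C9 is double-bonded to N6. In the product, C2 carries N6, and C1 and C4 share the double bond. C9 now carries a double bond to O8.

I commit to the bond changes. N6-C2 forms. O8-C4 breaks. C9-O8 rises to a double bond. C4-C1 rises to a double bond. N6-C9 drops to a single bond. C1-C2 drops to a single bond. Outside the ring, C1 keeps its methoxymethyl group and C9 keeps its trifluoromethyl group.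

As drawn, from left to right, this step is a [3,3]-sigmatropic rearrangement of an allylic imidate to an amide (the Overman type).

Now the structures behind the energies. The saddle point and the minima on both sides were optimised at B3LYP-D3(BJ)/def2-SVP, in gas phase. The optimised saddle point has the ring as a chair. Three other levels are single points on those same structures.

I have two open questions. How far does the barrier differ from level to level? And how far does the reaction energy differ?

I fix the convention before any energy: unless something else is named, barriers are counted from the reactant at its lowest located minimum and given in electronic energy, in the gas phase, at B3LYP-D3(BJ)/def2-SVP.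

I take the shifts one level at a time, beginning with M06-2X/6-31G(d).

From B3LYP-D3(BJ)/def2-SVP to M06-2X/6-31G(d)//B3LYP-D3(BJ)/def2-SVP the barrier, counted from the reactant at its lowest located minimum, rises by 7.5 kcal/mol; both barriers are in electronic energy in the gas phase.

The remaining two levels share one functional and differ in basis set. I take the smaller basis set now.

From B3LYP-D3(BJ)/def2-SVP to ωB97X-D/def2-SVP//B3LYP-D3(BJ)/def2-SVP the barrier, counted from the reactant at its lowest located minimum, rises by 6.3 kcal/mol; both barriers are in electronic energy in the gas phase.

The triple-zeta basis set comes next.

From B3LYP-D3(BJ)/def2-SVP to ωB97X-D/def2-TZVP//B3LYP-D3(BJ)/def2-SVP the barrier, counted from the reactant at its lowest located minimum, rises by 4.1 kcal/mol; both barriers are in electronic energy in the gas phase.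

With the shifts in hand, I write down the barriers themselves, in the same order, starting from the geometry's own level: one set of structures, the saddle point and the minima on both sides as optimised at B3LYP-D3(BJ)/def2-SVP, gives a barrier in electronic energy above the reactant at its lowest located minimum in the gas phase of 33.3 kcal/mol at B3LYP-D3(BJ)/def2-SVP, 40.8 kcal/mol at M06-2X/6-31G(d), 39.6 kcal/mol at ωB97X-D/def2-SVP and 37.4 kcal/mol at ωB97X-D/def2-TZVP.

Now the other end of the step, the product `C=C(CNC(=O)C(F)(F)F)COC`, taken level by level in that order.

The geometry's own level has a reaction energy that comes to -19.8 kcal/mol in electronic energy between the reactant and the product, each at its lowest located minimum at B3LYP-D3(BJ)/def2-SVP in the gas phase.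

The next single point brings a reaction energy that comes to -16.0 kcal/mol in electronic energy between the reactant and the product, each at its lowest located minimum at M06-2X/6-31G(d)//B3LYP-D3(BJ)/def2-SVP in the gas phase.

After it I write down a reaction energy that comes to -21.3 kcal/mol in electronic energy between the reactant and the product, each at its lowest located minimum at ωB97X-D/def2-SVP//B3LYP-D3(BJ)/def2-SVP in the gas phase.

I close with a reaction energy that comes to -20.6 kcal/mol in electronic energy between the reactant and the product, each at its lowest located minimum at ωB97X-D/def2-TZVP//B3LYP-D3(BJ)/def2-SVP in the gas phase.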